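The bonds to be made in `N#C[c:6]1[cH:2][cH:8]o[cH:4]1.CC1(C)CC(C)(C)[C:1]1=[S:5]>>CC1(C)CC(C)(C)[C:1]12[C@H:8]1O[C@H:4]([C:6](C#N)=[CH:2]1)[S:5]2` are C8-C1 and C4-S5. As drawn, from left to right, this step is a hetero-Diels-Alder reaction of a diene with a thiocarbonyl compound. The left side holds two molecules. One is a furan, a five-membered ring of four carbons and one oxygen, with a cyano group as its sole substituent. The other is a cyclobutane thione, a four-membered carbocycle in which the thiocarbonyl carbon has on each side a ring carbon bearing two methyl groups, and a methylene completes the ring. In the furan, C8 and C4 are the two carbons bonded to the ring oxygen, and each carries one hydrogen. C6 carries the cyano group and is bonded to C4 and C2; C2 carries one hydrogen and is bonded to C8. The diene runs C8, C2, C6, C4, with C8 and C4 as its ends. In the thione, C1 is the thiocarbonyl carbon, and S5 has no other neighbour. C1-S5 drops to a single bond. C8-C2 drops to a single bond, C6-C4 drops to a single bond, and C2-C6 rises to a double bond. The right side holds one molecule, a spiro compound. Its four-membered carbocycle shares one carbon with a six-membered ring of five carbons and one sulfur, and an oxygen bridge spans that six-membered ring. C1 is the spiro carbon, bonded to S5, C8 and two ring carbons of the cyclobutane. C8 is bonded to C1, C2, the oxygen and a hydrogen; C4 is bonded to S5, C6, the oxygen and a hydrogen. Electronic energies in the gas phase are used throughout; by reaction energy is meant the difference between the separate, relaxed molecules of the two sides; the two levels differ in how the energy is computed, not in the structures: the geometries are those of B3LYP-D3(BJ)/def2-SVP. The reaction energy of this step is 9.0 kcal/mol at B3LYP/def2-SVP, -3.5 kcal/mol at B3LYP-D3(BJ)/def2-SVP: the reaction energy shifts by -12.5 kcal/mol; the two levels give the reaction energy opposite signs. For this class (160 counted steps), the median shift is -11.5 kcal/mol, with eight of ten between -14.2 kcal/mol and -7.9 kcal/mol; this step is among those counted and lies inside that span. As to a further step of the class, take 11.5 kcal/mol off its reaction energy at B3LYP/def2-SVP to estimate the one at B3LYP-D3(BJ)/def2-SVP, with a margin of 3.6 kcal/mol (how far that span reaches from its median); it is the shift's spread that the margin measures: how near either level comes to the true value is another matter. Worked on this step, 9.0 kcal/mol less 11.5 kcal/mol makes -2.5 kcal/mol; at B3LYP-D3(BJ)/def2-SVP the calculation gives -3.5 kcal/mol, 1.0 kcal/mol away, inside the margin; the rule aside, 12.5 kcal/mol separates the value at B3LYP/def2-SVP from the value at B3LYP-D3(BJ)/def2-SVP.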